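`Br[c:1]1o[cH:7][cH:8][cH:5]1.O=C[C:4](Cl)=[CH2:6]`

The forecaster had the drawn structures, the list of bonds that change, the method and the question asked. It had no geometry, no energy and no orbital from the calculation. What can be read from the drawings is this. A five-membered ring with one oxygen carries a bromine on C1, and the ring carbons run from C1 through C5 and C8 to C7. The other molecule is a terminal alkene, with C6 as the unsubstituted methylene end and C4 bearing both a chlorine and an aldehyde group. To fix the names, partner A is `Br[c:1]1[cH:5][cH:8][cH:7]o1`, which bears C1, C5, C7 and C8, and partner B is `[CH2:6]=[C:4](Cl)C=O`, which bears C4 and C6. In the product C1-C6 is a new bond and C7-C4 is a new bond, and the ring oxygen ends up as a bridge between C1 and C7. The bond C5-C8 rises to a double bond, while C1-C5, C8-C7 and C6-C4 drop to single bonds. The reacting atoms form a ring of six atoms at the transition state, in the endo arrangement, with the aldehyde carbonyl group s-cis to the C6-C4 double bond.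

From the structures the forecaster reasoned that the aldehyde and the chlorine on C4 pull electrons out of the alkene, so that the electron flow should run from the ring toward the alkene. It reasoned that the unsubstituted end C6 would be the site with the largest share of the accepting orbital. It thought that the two ring carbons next to oxygen would carry the largest share on the other side. The forecaster concluded that C1-C6 should develop first and should be the shorter contact at the saddle point. To the forecaster C4 was the less reactive end of the alkene, so C7-C4 was expected to trail behind and stay long.

On the barrier the forecaster argued that the ring would be a slow reaction partner, since it was expected to give up stabilisation on reacting. It judged that the alkene should make up for this through its two substituents, and that the bromine on C1 would take a little reactivity away. With one bond advanced and the other hardly started, the forecaster pictured an intermediate degree of bond making overall and expected a central transition state.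

Now to the calculation, starting with the geometry. The optimised saddle point has a C1-C6 distance of 1.89 Å at the transition state. The forecast of 2.15 Å for C1-C6 was 0.26 Å too long. The other contact comes out as a C7-C4 distance of 2.57 Å. For this second distance, the forecast of 2.65 Å for C7-C4 was 0.08 Å too long, which counts as a hit. At the end of the path the two contacts have settled into ordinary single bonds, with a C1-C6 distance of 1.56 Å at the product end of the path and a C7-C4 distance of 1.59 Å.

Lengths tell only part of how far a bond has come, and bond orders tell the rest. A word on definitions: charges are IAO charges and bond orders are Wiberg bond orders in the IAO basis, at B3LYP-D3(BJ)/def2-SVP. By that count C1-C6 has covered 59% of the way to its product bond order at the transition state, while C7-C4 has covered 23% of the way to its product bond order. Within the ring of partner A the calculation shows a bond order of 1.52 for C5-C8, next to a bond order of 1.21 for C1-C5 and a bond order of 1.36 for C8-C7. The alkene of partner B stands at a bond order of 1.33 for C6-C4. As to electron flow, partner A has given up 0.21 e of charge at the transition state. The frontier orbitals give a gap of 3.9 eV from the HOMO of partner A to the LUMO of partner B at B3LYP-D3(BJ)/def2-SVP. Across both new bonds, on average the two forming bonds stand at 41% of their change in bond order at the transition state. Regarding the place of the saddle point on the path, the blind forecast that the transition state would be central holds: this is a central transition state.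

What remains is the height of the climb. The convention for the energies: barriers are counted from the separated molecules; unless something else is named they are given in electronic energy with zero-point energy, in the gas phase, at ωB97M-V/def2-TZVP//B3LYP-D3(BJ)/def2-SVP. The product side is reached with a reaction energy of -12.6 kcal/mol in electronic energy with zero-point energy between the separate, relaxed molecules of the two sides at ωB97M-V/def2-TZVP//B3LYP-D3(BJ)/def2-SVP in the gas phase. Splitting the climb into its parts, the 18.7 kcal/mol of electronic energy to distort partner A, the 13.3 kcal/mol of electronic energy to distort partner B and the electronic interaction energy of -19.7 kcal/mol between them add up to the barrier of 12.3 kcal/mol in electronic energy above the separated molecules at B3LYP-D3(BJ)/def2-SVP in the gas phase. At the level used for the final energies, the reaction has an 18.4 kcal/mol barrier in electronic energy with zero-point energy above the separated molecules at ωB97M-V/def2-TZVP//B3LYP-D3(BJ)/def2-SVP in the gas phase. The blind forecast of 18.5 kcal/mol for the barrier in electronic energy with zero-point energy above the separated molecules at ωB97M-V/def2-TZVP//B3LYP-D3(BJ)/def2-SVP in the gas phase was 0.1 kcal/mol too high, which counts as a hit.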